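Which carbon of the triple bond takes the carbon end of diazomethane?

I start with the drawings. One partner is `[CH2:1]=[N+:5]=[N-:2]`. C1 carries two hydrogens, N5 stands in the middle with the formal plus charge, and N2 stands at the end with the formal minus charge. The other partner is `Fc1cc(F)cc([C:6]#[CH:4])c1`, a terminal alkyne. C6 carries the ring with the two fluorines, and C4 carries one hydrogen.

Two new bonds must form, one at each end of the three-atom unit. C1 and N2 close onto the two alkyne carbons, and the product holds a ring of five atoms. C1 keeps both its hydrogens, and C4 keeps its one hydrogen. The atoms stay the same in both cases. The pairing is what differs, and there are two ways to pair them.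

I write out the substituted carbon at carbon path: `[CH2:1]=[N+:5]=[N-:2].Fc1cc(F)cc([C:6]#[CH:4])c1>>Fc1cc(F)cc([C:6]2=[CH:4][N:2]=[N:5][CH2:1]2)c1`. Here C1-C6 forms and N2-C4 forms. The ring runs C6, C4, N2, N5, C1 and back to C6.

Now the substituted carbon at nitrogen path: `[CH2:1]=[N+:5]=[N-:2].Fc1cc(F)cc([C:6]#[CH:4])c1>>Fc1cc(F)cc([C:6]2=[CH:4][CH2:1][N:5]=[N:2]2)c1`. Here C1-C4 forms and N2-C6 forms. The ring runs C6, C4, C1, N5, N2 and back to C6. In both drawings C1-N5 drops to a single bond, and C4-C6 drops from a triple to a double bond.

That is the fork, and three questions stand open. How far has each new bond come at each transition state? How high is each barrier? What sets the two transition states apart?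

I take one path at a time and read each the same way: two distances, then progress along the two bonds. On the substituted carbon at carbon path the reacting atoms form a ring of five atoms. The calculation locates a saddle point with lengths of 2.25 Å for C1-C6 and 2.28 Å for N2-C4 at the transition state of the substituted carbon at carbon path. Distances alone give me no progress, so I bring in bond orders. The bond orders are of Wiberg's kind, in the IAO basis, at B3LYP-D3(BJ)/def2-SVP. C1-C6 has covered 29% of the way to its product bond order at the transition state of the substituted carbon at carbon path, and N2-C4 has covered 25% of the way to its product bond order.

Now the other pairing. On the substituted carbon at nitrogen path the reacting atoms again form a ring of five atoms. The optimised structure has lengths of 2.16 Å for C1-C4 and 2.54 Å for N2-C6 at the transition state of the substituted carbon at nitrogen path. The same two progress figures come next. C1-C4 has covered 33% of the way to its product bond order, and N2-C6 has covered 16% of the way to its product bond order.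

I have both saddle points, and I move on to their heights. The level here is ωB97M-V/def2-TZVP//B3LYP-D3(BJ)/def2-SVP in the gas phase and the kind of energy electronic energy, save where another is named; a barrier is measured from the separated molecules. Going from the substituted carbon at carbon path to the substituted carbon at nitrogen path lowers the barrier in electronic energy above the separated molecules at ωB97M-V/def2-TZVP//B3LYP-D3(BJ)/def2-SVP in the gas phase by 1.3 kcal/mol, from 16.8 kcal/mol to 15.5 kcal/mol. For the verdict, the substituted carbon at nitrogen path is favoured over the substituted carbon at carbon path, of the paths computed.

What sets the two transition states apart? I ask about the balance between the two new bonds, one path at a time. C1-C6 and N2-C4 are about equally far along at the transition state of the substituted carbon at carbon path. At the transition state of the substituted carbon at nitrogen path, N2-C6 is less advanced than C1-C4.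

Where does each transition state stand along its path? The transition state is early in both paths.

And the two products? The reaction energy in electronic energy between the separate, relaxed molecules of the two sides at ωB97M-V/def2-TZVP//B3LYP-D3(BJ)/def2-SVP in the gas phase on the substituted carbon at nitrogen path, -58.3 kcal/mol, is lower than that on the substituted carbon at carbon path, -56.7 kcal/mol.

One check remains: the barriers from the method that gave the geometries. The barrier in electronic energy above the separated molecules at B3LYP-D3(BJ)/def2-SVP in the gas phase on the substituted carbon at nitrogen path, 11.6 kcal/mol, is lower than that on the substituted carbon at carbon path, 14.0 kcal/mol.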